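`C[N:8]([SiH3:1])[C:3](CC#N)=[O:5]`

Start with what is on the page. N8 carries a methyl group and a silyl group and is bonded to C3. C3 carries the carbonyl oxygen O5 and a cyanomethyl group. The step as drawn is `C[N:8]([SiH3:1])[C:3](CC#N)=[O:5]>>C/[N:8]=[C:3](\CC#N)[O:5][SiH3:1]`. The step drawn here, read from left to right, is a 1,3-shift of a silyl group from nitrogen to oxygen.

Compare the two drawings and the job is plain. Si1 sits on N8 on the left and on O5 on the right, so Si1-O5 forms and Si1-N8 breaks. N8-C3 rises to a double bond and C3-O5 drops to a single bond. The methyl group on N8 and the cyanomethyl group on C3 stay where they are in both drawings.

From these structures alone, a forecaster working without any computing pictured Si1 bound to N8 and O5 at once. The forecaster reasoned that silicon could take on extra coordination readily, and that the two bond changes should therefore run in one stage. The forecaster thought that O5 would attack silicon readily because it was already partly negative, so the new Si1-O5 bond should change ahead of Si1-N8. The forecaster assumed that the two ends of the path would lie close in energy, so the transition state should be central. The forecaster argued that the small ring would cost energy and that silicon's ability to become pentacoordinate would pay some of it back, and that the barrier would come from the balance of the two.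

Now to the calculation. In everything below, energies are given in electronic energy at B3LYP-D3(BJ)/def2-SVP in the gas phase, unless something else is named, and a barrier is counted from the minimum at the reactant end of the path. By bond order is meant the Wiberg bond order in the IAO basis.

Keep an eye on Si1: 25% into the stretch of the path in which the bonds change, the electronic energy at B3LYP-D3(BJ)/def2-SVP in the gas phase stands at 9.4 kcal/mol above the minimum at the reactant end of the path; Si1-O5 is 2.13 Å long (bond order 0.24), Si1-N8 is 1.90 Å long (0.66).

Where does the transition state lie? The transition state lies at 47% of the stretch of the path in which the bonds change. The blind forecast that the transition state would be central holds: judged by how far the bond changes have come at the transition state, 53% on average (under 40% early, over 60% late), the transition state is central; the per cent of the stretch says where it lies on the way, which is another measure.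

And how do the two silicon bonds run against each other along the path? Si1-O5 reaches half of its change at 42% of the stretch of the path in which the bonds change, and Si1-N8 reaches half of its change at 50% of that stretch. Concerning the sequence, the blind forecast that Si1-O5 would change before Si1-N8 along the path has the numbers leaning its way: they put Si1-O5 ahead, though not by enough on every measure for a firm call.

How much does the climb cost? The calculation puts it at a barrier in electronic energy above the minimum at the reactant end of the path at ωB97M-V/def2-TZVP//B3LYP-D3(BJ)/def2-SVP in the gas phase that comes to 13.7 kcal/mol. The same climb also comes out as a barrier in electronic energy above the minimum at the reactant end of the path at B3LYP-D3(BJ)/def2-SVP in the gas phase that comes to 15.8 kcal/mol. The blind forecast of 24.0 kcal/mol for the barrier in electronic energy above the minimum at the reactant end of the path at B3LYP-D3(BJ)/def2-SVP in the gas phase was 8.2 kcal/mol too high. As for the shape of the path, the blind forecast that the path would run in one stage holds: the path runs in one stage.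

Next, look again at Si1: 74% into the stretch of the path in which the bonds change, the electronic energy at B3LYP-D3(BJ)/def2-SVP in the gas phase stands at 11.5 kcal/mol above the minimum at the reactant end of the path; Si1-O5 is 1.79 Å long (bond order 0.63), Si1-N8 is 2.29 Å long (0.23).

The point at 74% of that stretch is not the path's end: its energy stands 5.2 kcal/mol above the minimum at the product end of the path. The calculation gives a reaction energy in electronic energy between the minima at the two ends of the path at B3LYP-D3(BJ)/def2-SVP in the gas phase that comes to 6.3 kcal/mol. At this level, the two ends lie further apart in energy than the forecaster assumed.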